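What can be read off the drawing before any number is asked for? The reactant `N#C/[CH:9]=[CH:6]\[CH2:5][O:3][CH:7]=[CH2:4]` has an oxygen, O3, that joins two carbon fragments. On one side O3 carries a vinyl group, C7 doubly bonded to the terminal methylene C4. On the other side O3 is bonded to the methylene C5, which leads on to the double bond between C6 and C9. A cyano group sits on C9, and the vinyl end carries only hydrogens. The product `N#C[C@H:9]([CH2:4][CH:7]=[O:3])[CH:6]=[CH2:5]` tells what has to happen. C4-C9 forms. O3-C5 breaks. C7-O3 rises to a double bond, and so does C5-C6. C4-C7 drops to a single bond, and C6-C9 does likewise. The reacting atoms make a ring of six at the transition state, in a chair.

What would one say from the structures alone? The forecaster reasoned that the cyano group on C9 would bring the barrier under that of the parent ether. It thought that the cis arrangement of the alkene would cost part of this benefit again. The forecaster expected the cyano group to let the carbon-oxygen bond loosen before the carbon-carbon bond closes. It judged that the formation of a carbonyl should release energy and pull the transition state forward, but it concluded that the uneven pace of the two bonds should leave it central. The forecaster pictured one transition state and expected no intermediate on the way.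

Two conventions have to be known before the path can be followed. For the energies, unless something else is named, an energy here is an electronic energy at B3LYP-D3(BJ)/def2-SVP in the gas phase, and a barrier is counted from the minimum at the reactant end of the path. For the bonds, the bond orders are of Wiberg's kind, in the IAO basis.

Where do the two bonds that form and break stand near the reactant end? 4% into the stretch of the path in which the bonds change, the electronic energy at B3LYP-D3(BJ)/def2-SVP in the gas phase stands at 13.0 kcal/mol above the minimum at the reactant end of the path; C4-C9 is 2.69 Å long (bond order 0.04), O3-C5 is 1.50 Å long (0.87).

How high is the top? The climb along the path comes out as a barrier of 27.4 kcal/mol in electronic energy above the minimum at the reactant end of the path at B3LYP-D3(BJ)/def2-SVP in the gas phase. A sceptic asks at once what a second functional says on the same geometry, and the answer is a barrier of 33.2 kcal/mol in electronic energy above the minimum at the reactant end of the path at ωB97M-V/def2-TZVP//B3LYP-D3(BJ)/def2-SVP in the gas phase. Against the height of the path itself, the blind forecast of 25.0 kcal/mol for the barrier in electronic energy above the minimum at the reactant end of the path at B3LYP-D3(BJ)/def2-SVP in the gas phase lies 2.4 kcal/mol under the calculated value.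

Where on the path is that top? The transition state lies at 42% of the stretch of the path in which the bonds change. On its position, the blind forecast that the transition state would be central holds: judged by how far the bond changes have come, the transition state is central.

What is left of the old bond, and how much of the new one is there, on the product side of the top? 75% into the stretch of the path in which the bonds change, the electronic energy at B3LYP-D3(BJ)/def2-SVP in the gas phase stands at 15.3 kcal/mol above the minimum at the reactant end of the path; C4-C9 is 1.97 Å long (bond order 0.70), O3-C5 is 2.26 Å long (0.11).

Which of the two bonds moves when? In the calculation, O3-C5 reaches half of its change at 37% of the stretch of the path in which the bonds change, while C4-C9 reaches half of its change at 57% of that stretch. The blind forecast that O3-C5 would change before C4-C9 along the path has the numbers leaning in its favour: they put O3-C5 ahead, though not by enough on every measure for a firm call.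

Is there any halt between the two ends? As to the shape of the path, the forecast that the path would run in one stage holds: the path has a single stage.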